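How does a carbamoyl group get from a nitrogen onto the oxygen sitting right next to it? Look at the starting structure, `NC(=O)[NH+:3]([O-:1])[C:8](N)=O`. You see a central nitrogen, N3, drawn with a positive formal charge, and it holds four things: a hydrogen, the oxide oxygen O1 with its negative formal charge, and two carbamoyl groups. One of those carbamoyl carbons is C8. Now look at where you have to arrive, `NC(=O)[NH:3][O:1][C:8](N)=O`. What has changed? C8 is attached to O1, N3 keeps its hydrogen and its other carbamoyl group, and both formal charges are gone. So the bookkeeping is short: C8-O1 forms and N3-C8 breaks. O1 stays bonded to N3 throughout, so the three reacting atoms close a ring of three at the saddle point.

That leaves you with real questions. How close has O1 come to C8 at the top of the path, and how much has the old link to nitrogen stretched? Everything that follows comes from B3LYP-D3(BJ)/def2-SVP in the gas phase. The optimised saddle point has C8-O1 at 1.75 Å and N3-C8 at 1.62 Å at the transition state. For a reference on the breaking side, the same calculation gives an N3-C8 distance of 1.56 Å at the reactant end of the path. For the forming side, it gives a C8-O1 distance of 1.39 Å at the product end of the path. What do the bond orders say about these contacts? At this level, the Wiberg bond order (IAO basis) of N3-C8 at the transition state, 0.59, is larger than that of C8-O1, 0.40. Where does that put the saddle point between the two ends? The calculation gives a mean progress of 31% over the two forming and breaking bonds (by Wiberg bond order) at the transition state, and this is an early transition state. Does the migration pause anywhere on the way? Here the path runs in one stage. Now you can ask about the price of the climb: this level of theory gives a barrier of 21.9 kcal/mol in electronic energy above the minimum at the reactant end of the path. And where does the step end? It ends with a reaction energy of -25.8 kcal/mol in electronic energy.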